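Let us start with what stands on the board. In `C/[N+:3]([CH2-:7])=[CH:1]/C` the nitrogen N3 carries a methyl group and a formal positive charge. C1, joined to N3 by a double bond, bears a methyl group and one hydrogen, and C7, on the other side of N3, is a methylene end with a formal negative charge. In `CC(=O)O[CH:2]=[CH2:5]` the acetoxy group sits on C2 through an oxygen, and C5 is the methylene end of the double bond. The step as drawn is `C/[N+:3]([CH2-:7])=[CH:1]/C.CC(=O)O[CH:2]=[CH2:5]>>CC(=O)O[C@H:2]1[C@@H:1](C)[N:3](C)[CH2:7][CH2:5]1`. The step drawn here, read from left to right, is a 1,3-dipolar cycloaddition of an azomethine ylide to an alkene.

Reading across the arrow, we see two bonds form: C1-C2 joins the carbon with the methyl group to the carbon with the acetoxy group, and C7-C5 joins the two methylene ends. C1-N3 drops to a single bond, and C2-C5 drops to a single bond as well. The product as drawn holds a five-membered ring with one nitrogen and four carbons, and it shows no formal charges. N3 keeps its methyl group and sits in the ring between C1 and C7. The methyl group on C1 and the acetoxy group on C2 now stand on neighbouring ring carbons.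

Now we have a few things to ask of the calculation, and we need one convention for them: the bond orders are of Wiberg's kind, in the IAO basis. Where on the path does the transition state lie? 34% of the stretch of the path in which the bonds change lies before the transition state. How far have the two new bonds come at that point? The two forming bonds have made 25% of their change in bond order at the transition state, on average: by that measure (under 40% early, over 60% late) it is early; where it lies on the way, in per cent of the stretch, is another measure. The transition state is the exo one, and its reacting atoms C1, C2, C5, C7 and N3 form a ring of five atoms.

We turn to energies next. What follows is electronic energy at B3LYP-D3(BJ)/def2-SVP in the gas phase wherever nothing else is named, with each barrier counted from the complex of the two partners. How high does the transition state stand? The calculation gives a 4.1 kcal/mol barrier in electronic energy above the complex of the two partners at B3LYP-D3(BJ)/def2-SVP in the gas phase. Right beside it stands a 5.9 kcal/mol barrier in electronic energy above the complex of the two partners at ωB97M-V/def2-TZVP//B3LYP-D3(BJ)/def2-SVP in the gas phase. Along the path the bonds change in one stage.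

Let us keep our eyes on C1-C2 and C7-C5 as we walk along the path: at 52% of the stretch of the path in which the bonds change the electronic energy at B3LYP-D3(BJ)/def2-SVP in the gas phase is 0.0 kcal/mol above the complex of the two partners, with C1-C2 at 2.28 Å (bond order 0.47), C7-C5 at 2.18 Å (0.55). Staying with the same two bonds, we find that at 96% of that stretch the energy is -43.5 kcal/mol, with C1-C2 at 1.78 Å (bond order 0.87), C7-C5 at 1.66 Å (0.95). The path goes on beyond the point at 96% of that stretch: the energy there is still 12.5 kcal/mol above the minimum at the product end of the path. For the whole step, the calculation finds a reaction energy of -56.0 kcal/mol in electronic energy between the minima at the two ends of the path at B3LYP-D3(BJ)/def2-SVP in the gas phase.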